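What happens to the bonds when the two molecules of this step combine, where on the path does the transition state lie, and how high is the barrier?

At the reactant end stand two separate molecules, `c1csc([C:7]#[N+:8][O-:6])c1` and `C[C:3](C(F)(F)F)=[CH2:4]`, and no bond joins them yet. In the first, C7 carries a thiophene ring and is triple-bonded to N8, and N8 is bonded to O6; N8 bears a positive formal charge and O6 a negative one. In the second, C3 carries a methyl group and a trifluoromethyl group and is double-bonded to the methylene end C4. The reaction as drawn is `c1csc([C:7]#[N+:8][O-:6])c1.C[C:3](C(F)(F)F)=[CH2:4]>>C[C@@:3]1(C(F)(F)F)[C:7](c2cccs2)=[N:8][O:6][CH2:4]1`. As drawn, from left to right, this step is a 1,3-dipolar cycloaddition of a nitrile oxide to an alkene.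

Reading the two sides of the drawing, C7-C3 forms and O6-C4 forms. Each end of the alkene takes one new partner: C3 takes C7, and C4 takes O6. C3-C4 drops to a single bond, and C7-N8 drops to a double bond. The formal charges on N8 and O6 are gone from the drawn product. There, C7 is double-bonded to N8, N8 is bonded to O6, O6 to C4, C4 to C3 and C3 to C7, which closes a ring of five atoms. The thiophene ring stays on C7, and the methyl and trifluoromethyl groups stay on C3. What the drawing leaves open is the course of the path between these two ends.

For the energies that come, the level is B3LYP-D3(BJ)/def2-SVP in the gas phase, the energies are given in electronic energy and a barrier is counted from the complex of the two partners, unless something else is named. For the bonds, the charges are IAO charges and the bond orders are of Wiberg's kind, in the IAO basis.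

The atoms to watch are C7 with C3 and O6 with C4. 39% into the stretch of the path in which the bonds change, the electronic energy at B3LYP-D3(BJ)/def2-SVP in the gas phase stands at 16.8 kcal/mol above the complex of the two partners; C7-C3 is 2.28 Å long (bond order 0.27), O6-C4 is 2.15 Å long (0.29).

Where does the transition state lie? 39% of the stretch of the path in which the bonds change lies before the transition state.

Is that transition state early or late? Early or late is judged here by the bond orders: on average the two forming bonds have come 30% of their way at the transition state (early under 40%, late over 60%), which makes it early; the place on the way, in per cent of the stretch, is a second measure.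

How high is the barrier? The calculation finds a barrier of 16.8 kcal/mol in electronic energy above the complex of the two partners at B3LYP-D3(BJ)/def2-SVP in the gas phase. Beside it stands a barrier of 19.2 kcal/mol in electronic energy above the complex of the two partners at ωB97M-V/def2-TZVP//B3LYP-D3(BJ)/def2-SVP in the gas phase.

Do C7-C3 and O6-C4 change together or one after the other? Along the path O6-C4 and C7-C3 change together.

Which of the two has come further at the transition state? At the transition state, O6-C4 and C7-C3 are about equally far along.

Then look again at C7-C3 and O6-C4. 76% into the stretch of the path in which the bonds change, the electronic energy at B3LYP-D3(BJ)/def2-SVP in the gas phase stands at 1.6 kcal/mol below the complex of the two partners; C7-C3 is 1.85 Å long (bond order 0.74), O6-C4 is 1.77 Å long (0.73).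

At 76% of that stretch the path is not yet at its end: the energy there lies 32.1 kcal/mol above the minimum at the product end of the path. The whole step carries a -33.7 kcal/mol reaction energy in electronic energy between the minima at the two ends of the path at B3LYP-D3(BJ)/def2-SVP in the gas phase. B3LYP-D3(BJ)/def2-SVP puts this step's reaction energy too high: on the same geometries ωB97M-V/def2-TZVP gives -41.9 kcal/mol.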